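Start with what hangs on the reacting atoms in the reaction as drawn, `C/[C:4](=[CH:8]/[C:6](C(F)(F)F)=[O:9])[O:3][C:1](=O)c1cccnc1>>C[C:4](/[CH:8]=[C:6](/C(F)(F)F)[O:9][C:1](=O)c1cccnc1)=[O:3]`. On the left, C1 is an acyl carbon: it carries a carbonyl oxygen of its own, a pyridine ring and O3. The ring is attached with one ring carbon between the point of attachment and the ring nitrogen. O3 links C1 to C4. C4 bears a methyl group and is double-bonded to C8, which carries one hydrogen. C8 is joined to C6, and C6 bears a trifluoromethyl group and the carbonyl oxygen O9. Reading along the chain gives O3, C4, C8, C6, O9, with an oxygen at each end. The two ends are different: O3 sits on the carbon with the methyl group, O9 on the carbon with the trifluoromethyl group. So the reactant is an enol ester whose free carbonyl is a trifluoromethyl ketone.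

As drawn, from left to right, this step is a 1,5-shift of an acyl group between the two oxygens of an enol ester of a 1,3-dicarbonyl compound.

Now the bookkeeping, for my own later use. The acyl carbon changes partner: O9-C1 forms and O3-C1 breaks. Those are the only two bonds that form or break in this step. The remaining changes run along the chain. C4-O3 rises to a double bond. C6-C8 rises to a double bond. C8-C4 drops to a single bond. O9-C6 drops to a single bond. The carbon skeleton stays as it is: C4, C8 and C6 remain linked in that sequence, and C1 is the one atom that moves from one oxygen to the other.

Then read the right-hand side the same way. O9 is now the ester oxygen, between C1 and C6, and O3 is a ketone oxygen on C4. The substituents have stayed put: the methyl group on C4, the hydrogen on C8, the trifluoromethyl group on C6. C1 keeps its carbonyl oxygen and its pyridine ring. So the product is again an enol ester, this time with its ester oxygen on the carbon bearing the trifluoromethyl group, and its free carbonyl is a methyl ketone.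

At B3LYP-D3(BJ)/def2-SVP in the gas phase: electronic energies, counted from the minimum at the reactant end of the path; a bond's progress is the share made of its change in Wiberg bond order between the path's two ends. This step's barrier is 15.4 kcal/mol and its reaction energy +0.1 kcal/mol. The saddle point has O9-C1 at 1.79 Å (bond order 0.43) and O3-C1 at 1.79 Å (bond order 0.43). There the two forming and breaking bonds have come 50% of their way on the mean; in its class, 73 steps computed alike, the median is 50% and eight of ten lie between 49% and 51%: this step lies at that median. Cut in two at their median reaction energy, +0.3 kcal/mol, these steps stand so: the half with the lower reaction energies has its saddle points at a median of 50%, the other half at 51%: within a point of each other: in this class the two halves do not part; this step is of the half with the lower reaction energies. Three classes, computed alike and ordered by their median reaction energies, each with that median and, behind it, the median of how far the bonds have come at its saddle points: a 1,3-dipolar cycloaddition of an azomethine imine to an alkyne, 57 steps: -58.7 kcal/mol, 24%; a [3,3]-sigmatropic rearrangement of an allylic imidate to an amide (the Overman type), 90 steps: -19.1 kcal/mol, 45%; this step's class, 73 steps: +0.3 kcal/mol, 50%. On a next step of this step's class allow for one point to either side of the class's median: eight of ten or more of its steps lie within that.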